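The forecaster saw the drawn structures, the bonds that change, the level and the medium; it saw no number of the calculation. The step is drawn as `[C@H:9]1(Nc2ncnc(N)c2[N+]([O-])=O)[C@@H:6]([C@@H]([C@@H](CN)O1)O)[O:5][C:1](=[O:7])C>>[OH:7][C:1](=[O:5])C.c1(c(c(ncn1)N)[N+]([O-])=O)N[C:9]1O[C@@H]([C@H]([CH:6]=1)O)CN`. Read left to right, the step is a loss of acetic acid from an acetate.

The reactant holds a five-membered ring of four carbons and one oxygen. C6 carries the acetate through O5, with C1 as the carbonyl carbon and O7 as its carbonyl oxygen. C9 is bonded to C6 and carries the ring oxygen, H9 and a nitrogen that links it to a pyrimidine ring bearing a nitro group and an amino group. The other two ring carbons carry a hydroxyl group and an aminomethyl group. Across the step, O7-H9 forms, and O5-C6 and C9-H9 break. C1-O7 becomes single, C1-O5 becomes a double bond and C6-C9 becomes double, so the products are acetic acid and a ring with a double bond.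

The forecaster pictured a cyclic transition state with O7 reaching over to H9 on C9. It expected the breaking of O5-C6 to be further on than the transfer of H9, with H9 sitting between C9 and O7. The forecaster thought C6 would take on some cationic character. It expected the secondary centre at C6 to help a little and the neighbouring hydroxyl-bearing carbon to hinder that charge. The ring oxygen and the amino nitrogen on C9 should stabilise the developing double bond. The nitropyrimidine ring should slightly acidify H9 and aid its removal by the basic O7. The forecaster judged that these effects would put the barrier somewhat below that of a plain secondary acetate. It expected the uncatalysed step in the gas phase to stay demanding all the same. The forecaster concluded with one figure for the barrier and one length each for O5-C6 and O7-H9.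

A neural network potential named OrbMol v2 yielded energies and geometries. The potential imitates ωB97M-V in def2-TZVPD. Every electronic energy includes a correction from a small network trained on similar steps at the potential's target DFT level. The measure is gas-phase free energy (low modes treated after Grimme, 1 atm and 298 K), from the path's first minimum.

The climb comes out as a 49.1 kcal/mol barrier. The blind forecast of 41.0 kcal/mol for the barrier proved 8.1 kcal/mol too low. The balance of the step stands at a -3.9 kcal/mol reaction energy, between the path's two minima, with the products still together as one complex. A single initial conformer underlies the barrier.

Now the bonds themselves. GFN2-xTB provided the Wiberg bond orders. The saddle point carries O7-H9 with a bond order of 0.32 in the transition structure, O5-C6 with a bond order of 0.27 and C9-H9 with a bond order of 0.46. Around the acetate carbon and in the ring it shows C1-O7 with a bond order of 1.44, C1-O5 with a bond order of 1.44 and C6-C9 with a bond order of 1.28.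

Then the distances. At C9 the calculation finds C9-H9 at 1.09 Å in the path's first minimum and a C9-H9 distance of 1.28 Å at the saddle point. For the hydrogen's new partner, the optimised structures show O7-H9 measuring 0.98 Å at the product end, next to an O7-H9 distance of 1.38 Å at the saddle point. The guess of 1.26 Å for O7-H9 came out 0.12 Å too short. On the ring carbon C6, the structures give O5-C6 at 1.43 Å at the start of the path, next to an O5-C6 distance of 2.08 Å at the saddle. The guess of 2.15 Å for O5-C6 turned out 0.07 Å too long. Not drawn is a hydrogen bond at the transition state and at the end, from a hydroxyl hydrogen to O5. A hydrogen bond that is not drawn joins a hydroxyl hydrogen to O7 at the start. The correction enters the electronic energy only, and the thermal terms are the potential's own.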